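Start with what sits on and next to the reacting atoms, as drawn: `[CH3:8][OH:3].CC(C)C[N:5]=[CH2:6]>>[CH2:8]=[O:3].CC(C)C[NH:5][CH3:6]`. The step drawn here, read from left to right, is an uncatalysed transfer of two hydrogens from an alcohol to an imine.

The alcohol is methanol, `[CH3:8][OH:3]`. C8 is its one carbon: it bears H8, two further hydrogens that carry no labels, and O3. O3 bears H3 and is otherwise bonded to C8 alone. So the two hydrogens that this molecule gives up sit on neighbouring atoms, one on carbon and one on oxygen.

The imine is `CC(C)C[N:5]=[CH2:6]`. Its double bond joins N5 to C6. C6 is a methylene end: two unnamed hydrogens and no carbon substituent. N5 bears no hydrogen. Its remaining bond goes to a methylene carbon, and that carbon is joined to a carbon carrying two methyl groups, so the substituent on N5 is an isobutyl group. None of the bonds inside that group changes.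

Now the changes between the named atoms. Two bonds break, H8-C8 and O3-H3, and two form, H8-C6 and H3-N5. H8 therefore passes from carbon to carbon, and H3 from oxygen to nitrogen. C8-O3 rises to a double bond, and C6-N5 drops to a single bond.

On the right stand two new molecules. `[CH2:8]=[O:3]` is formaldehyde, with the new double bond between C8 and O3 and the two unnamed hydrogens still on C8. `[CH3:6][NH:5]CC(C)C` is a secondary amine, where the new bond to H8 makes C6 a methyl group and the new bond to H3 gives N5 its hydrogen.

B3LYP-D3(BJ)/def2-SVP, gas phase, for energies, geometries and harmonic frequencies alike; in this class two molecules meet at the saddle point, and both barriers count from the separated molecules. Vibrations keep half a quantum each even at absolute zero: the zero-point energy; its change on the way to the saddle point goes into the barrier. A correction of -1.4 kcal/mol leads from 18.2 kcal/mol in electronic energy to 16.8 kcal/mol with zero-point energy. 76 reactions counted for the class: a median correction of -1.3 kcal/mol, four in five between -2.0 kcal/mol and -0.7 kcal/mol. Taking 1.3 kcal/mol off the electronic barrier of each of these reactions gave the one with zero-point energy to within 0.7 kcal/mol in at least four cases in five: the margin to keep. For this reaction the median correction gives 16.9 kcal/mol, the computed barrier 16.8 kcal/mol: a gap of 0.1 kcal/mol, inside the margin. On the same geometries the more reliable ωB97M-V/def2-TZVP gives this step an electronic barrier of 29.4 kcal/mol.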